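The forecaster reasoned from the ethoxy group in `Clc1ccc([N:7]=[N+:4]=[N-:3])cc1.CCO[C:2]#[CH:1]>>CCO[c:2]1[n:7](-c2ccc(Cl)cc2)[n:4][n:3][cH:1]1` that the alkyne would be electron-rich and that its nucleophilic character would gather on the terminal carbon C1. It reasoned that the aryl group on N7 would draw electron density through the nitrogen chain and make the terminal nitrogen N3 electrophilic. The chlorine on the ring was thought to enhance this slightly. The forecaster expected the main orbital interaction to run from the alkyne toward the azide and to pair C1 with N3. The N3-C1 bond should then be the shorter of the two forming bonds at the transition state. The forecaster expected the N7-C2 bond between the oxygen-bearing carbon and the aryl-bearing nitrogen to be considerably longer. The resulting push-pull polarisation should hold the barrier down relative to an unsubstituted azide-alkyne pairing. One bond would already be substantially formed at the saddle point, so the forecaster concluded that the overall position of the transition state would be central.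

As drawn, from left to right, this step is a 1,3-dipolar cycloaddition of an azide to an alkyne. Partner A is `[N-:3]=[N+:4]=[N:7]c1ccc(Cl)cc1`, which bears N3, N4 and N7, and partner B is `[CH:1]#[C:2]OCC`, which bears C1 and C2. In partner A the three nitrogens form a chain: N7 carries the chlorophenyl ring, N4 stands in the middle and N3 is the free end. In partner B the ethoxy group sits on C2, and C1 is the terminal carbon with its hydrogen. Two bonds form in the drawing, N7-C2 and N3-C1, and they join the ends of the chain to the two carbons. The product `CCO[c:2]1[cH:1][n:3][n:4][n:7]1-c1ccc(Cl)cc1` holds a five-membered ring. In it the chlorophenyl ring stands on N7, the ethoxy group on C2, and the only ring hydrogen on C1.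

The first thing to establish is the geometry of the saddle point. The optimised structure carries a single imaginary frequency of 404i cm-1, and its reacting atoms form a ring of five atoms. The path has a single stage. Turning to the motion in that mode, N7-C2 makes up 29% of the stretching of the two forming bonds in the imaginary mode, and N3-C1 makes up 71% of the stretching of the two forming bonds in the imaginary mode. Between the oxygen-bearing carbon and the aryl-bearing nitrogen, the calculation finds N7-C2 measuring 2.20 Å at the transition state. The forecast of 2.40 Å for N7-C2 is 0.20 Å longer than the calculated value. At the other end of the azide chain the optimised structure shows N3-C1 measuring 2.19 Å. The forecast of 2.10 Å for N3-C1 is 0.09 Å shorter than the calculated value and counts as a hit. N7-C2 at the transition state, 2.20 Å, and N3-C1, 2.19 Å, are about the same. The finished ring has N7-C2 measuring 1.37 Å at the product end of the path and N3-C1 measuring 1.36 Å.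

How much of the bonding has changed at this point is a question for the electronic structure. Bond orders are Wiberg bond orders in the IAO basis and charges are IAO charges, at B3LYP-D3(BJ)/def2-SVP. For the new connections the saddle point shows N7-C2 with a bond order of 0.24 at the transition state and N3-C1 with a bond order of 0.29. The azide chain and the alkyne unit show N7-N4 with a bond order of 1.43, N4-N3 with a bond order of 2.13 and C2-C1 with a bond order of 2.44. Counted over the whole path, N7-C2 has made 20% of its change in bond order, and N3-C1 has made 22% of its change in bond order. On average the two forming bonds stand at 21% of their change in bond order. N3-C1 and N7-C2 are about equally far along at the transition state. For the overall position along the path, the blind forecast that the transition state would be central does not hold: the saddle point is early.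

The charges of the four reacting atoms complete the picture of the saddle point. At one end of the azide the path runs from N7 with a charge of -0.25 e at the reactant end of the path to N7 with a charge of -0.17 e at the transition state. At the other end it runs from N3 with a charge of -0.17 e at the reactant end of the path to N3 with a charge of -0.13 e at the transition state. The oxygen-bearing carbon runs from C2 with a charge of 0.15 e at the reactant end of the path to C2 with a charge of 0.18 e at the transition state. The terminal carbon runs from C1 with a charge of -0.35 e at the reactant end of the path to C1 with a charge of -0.33 e at the transition state.

What remains is the height of the step. The setting, unless another is named: electronic energy, ωB97M-V/def2-TZVP//B3LYP-D3(BJ)/def2-SVP, the gas phase, with a barrier measured from the separated molecules. Deforming the two molecules to the saddle-point geometry has a price, and the electronic distortion energy of partner A at B3LYP-D3(BJ)/def2-SVP in the gas phase, 17.8 kcal/mol, is larger than that of partner B, 8.4 kcal/mol. Set against that price is an electronic interaction energy of -13.8 kcal/mol between the two distorted partners at the transition state at B3LYP-D3(BJ)/def2-SVP in the gas phase. The 17.8 kcal/mol of electronic energy to distort partner A, the 8.4 kcal/mol of electronic energy to distort partner B and the electronic interaction energy of -13.8 kcal/mol between them add up to the barrier of 12.4 kcal/mol in electronic energy above the separated molecules at B3LYP-D3(BJ)/def2-SVP in the gas phase. Between the two ends of the step stands a -77.8 kcal/mol reaction energy at ωB97M-V/def2-TZVP//B3LYP-D3(BJ)/def2-SVP in the gas phase, in electronic energy, between the separate, relaxed molecules of the two sides. The same geometries, taken through further methods, complete the account of the barrier. The barrier in electronic energy above the separated molecules in the gas phase, always with the saddle point and the minima on both sides as optimised at B3LYP-D3(BJ)/def2-SVP, comes to 12.4 kcal/mol at B3LYP-D3(BJ)/def2-SVP, 16.6 kcal/mol at B3LYP/6-31G(d), 18.4 kcal/mol at ωB97X-D/6-311+G(d,p), 16.5 kcal/mol at ωB97X-D/def2-SVP and 18.4 kcal/mol at ωB97M-V/def2-TZVP. The blind forecast of 21.0 kcal/mol for the barrier in electronic energy above the separated molecules at ωB97M-V/def2-TZVP//B3LYP-D3(BJ)/def2-SVP in the gas phase lies 2.6 kcal/mol over the calculated value.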